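`Fc1ccc([C:7](=[CH2:1])[N-:3][N+:4]#[C:8]c2ccccc2)cc1`

The bonds to be made and broken between C1, C7, C8, N3 and N4 are read from the drawn reaction `Fc1ccc([C:7](=[CH2:1])[N-:3][N+:4]#[C:8]c2ccccc2)cc1>>Fc1ccc([C:7]2=[N:3][N:4]=[C:8](c3ccccc3)[CH2:1]2)cc1`. The step drawn here, read from left to right, is a 1,5-electrocyclisation of an N-vinyl nitrile imine. The reactant, `[CH2:1]=[C:7]([N-:3][N+:4]#[C:8]c1ccccc1)c1ccc(F)cc1`, is an open-chain molecule. Its C7 carries a para-fluorophenyl group and is double-bonded to the methylene end C1, which bears two hydrogens. C7 is also joined to N3, which carries a formal negative charge. N3 is joined to N4, which carries a formal positive charge, and N4 is triply bonded to C8, which bears an unsubstituted phenyl group. The product, `Fc1ccc([C:7]2=[N:3][N:4]=[C:8](c3ccccc3)[CH2:1]2)cc1`, is a neutral molecule built round a five-membered ring of three carbons and two adjacent nitrogens. C8-C1 forms: this new bond joins the methylene carbon to the carbon with the phenyl group and closes the ring. No pair of atoms bonded in the reactant is unbonded in the product, and the other drawn changes are changes of bond multiplicity. C7-C1 drops to a single bond. N3-C7 rises to a double bond. C8-N4, drawn triple in the reactant, is drawn double in the product. N3 and N4 carry no formal charge in the product. C1, a terminal carbon in the reactant, is a ring methylene in the product, flanked by C7 and C8. All energies are electronic energies in the gas phase; both levels are run on one set of geometries, from B3LYP-D3(BJ)/def2-SVP; by reaction energy is meant the difference between the reactant and the product, each at its lowest located minimum. This step's reaction energy reads -40.5 kcal/mol at B3LYP/def2-SVP and -42.4 kcal/mol at B3LYP-D3(BJ)/def2-SVP; the shift is -1.9 kcal/mol. Among the 133 steps counted for this class, the median shift is -1.5 kcal/mol, with eight of ten between -2.1 kcal/mol and -0.7 kcal/mol; this step is among those counted and lies inside that span. On a further step of the class, its reaction energy at B3LYP/def2-SVP less 1.5 kcal/mol stands for the one at B3LYP-D3(BJ)/def2-SVP, with a margin of 0.8 kcal/mol, as far as that span reaches from the median; it is the shift's spread that the margin measures: how near either level comes to the true value is another matter. Applied to this step, the rule turns -40.5 kcal/mol into -42.0 kcal/mol (less 1.5 kcal/mol); at B3LYP-D3(BJ)/def2-SVP the calculation gives -42.4 kcal/mol, 0.4 kcal/mol away, inside the margin. On the same geometries the more reliable ωB97M-V/def2-TZVP gives this step a reaction energy of -52.7 kcal/mol.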